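`C[C@@:7]1(C(F)(F)F)[CH2:6][O:1][C:5]1=O`

A methyl group and a trifluoromethyl group sit on C7, the ring carbon next to the carbonyl carbon C5: `C[C@@:7]1(C(F)(F)F)[CH2:6][O:1][C:5]1=O>>C[C:7](C(F)(F)F)=[CH2:6].O=[C:5]=[O:1]`. The step drawn here, read from left to right, is a loss of carbon dioxide from a beta-lactone ([2+2] cycloreversion to an alkene).

The ring of the reactant has four members: C7, C6, O1 and C5. C6 is a methylene carbon, bonded to C7 and to the ring oxygen O1. C5 bears the exocyclic carbonyl oxygen, which carries no label in the drawing, and is bonded to O1 and to C7. C7 bears no hydrogen: its four bonds go to the methyl carbon, the trifluoromethyl carbon, C6 and C5. These four groups all differ, and the drawing gives C7 a defined configuration. The bonds from C7 to the methyl group and to the trifluoromethyl group are untouched in this step, as are the bonds within those groups.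

Two ring bonds break, and they lie opposite each other in the ring: C7-C5 and C6-O1. The remaining two ring bonds stay in place, and each rises to a double bond: C7-C6 and O1-C5. The one molecule thereby becomes two. The new alkene has its double bond between C7, now a three-connected carbon that bears the methyl and trifluoromethyl groups and is no longer a stereocentre, and C6, now a methylene end. C5 now bears two double bonds to oxygen, one to O1 and one to the former carbonyl oxygen.

Barriers from the reactant at its lowest located minimum, in electronic energy, in the gas phase, on geometries optimised at B3LYP-D3(BJ)/def2-SVP. This step's barrier is 40.2 kcal/mol at B3LYP-D3(BJ)/def2-SVP and 37.4 kcal/mol at B3LYP-D3(BJ)/def2-TZVP: it moves by -2.8 kcal/mol. That move has a median of -3.1 kcal/mol in its class (166 steps computed alike) and runs from -3.9 kcal/mol to -2.3 kcal/mol in eight of ten: this step lies inside that span. In eight of ten or more of these steps the class's median, added to the barrier at B3LYP-D3(BJ)/def2-SVP, gave the barrier at B3LYP-D3(BJ)/def2-TZVP to within 0.8 kcal/mol: on a next step of the class computed alike allow for that much. For this step the sum is 37.1 kcal/mol and the barrier at B3LYP-D3(BJ)/def2-TZVP 37.4 kcal/mol: 0.3 kcal/mol apart, within the allowance.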